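Start with what is drawn. The azide `CC(C)[N:9]=[N+:6]=[N-:2]` carries an isopropyl group on N9, the nitrogen at one end of its chain. N6 stands in the middle, and N2 at the other end bears no group. The alkyne `COC(=O)C[C:1]#[CH:8]` has a hydrogen on C8. Its other carbon, C1, bears a methylene, and that methylene bears the methyl ester group. The ester group stands one carbon away from the triple bond.

Which atoms can join? The two ends of the azide can meet the two alkyne carbons in two ways, and each way closes a ring of five atoms. On the substituted carbon at substituted nitrogen path, `CC(C)[N:9]=[N+:6]=[N-:2].COC(=O)C[C:1]#[CH:8]>>COC(=O)C[c:1]1[n:9](C(C)C)[n:6][n:2][cH:8]1`, N9-C1 forms and N2-C8 forms, and the product side is `COC(=O)Cc1cnnn1C(C)C`. In that ring the carbon with the ester-bearing methylene is bonded directly to the nitrogen with the isopropyl group. On the substituted carbon at terminal nitrogen path, `CC(C)[N:9]=[N+:6]=[N-:2].COC(=O)C[C:1]#[CH:8]>>COC(=O)C[c:1]1[n:2][n:6][n:9](C(C)C)[cH:8]1`, N9-C8 forms and N2-C1 forms, and the product side is `COC(=O)C[c:1]1[cH:8][n:9](C(C)C)[n:6][n:2]1`. In that ring C8 stands between C1 and N9. N6 and N2 carry no group in either product, and C8 keeps its hydrogen in both.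

Which of the two should have the lower barrier? The forecaster reasoned that the ester group would pull only weakly across the methylene, and that the two transition states should lie close together. It mistook N2 for the nucleophilic end of the azide and N9 for the electrophilic end, when in an azide the substituted nitrogen is the nucleophilic end and the terminal nitrogen the electrophilic one. The forecaster thought that C1 would be the slightly more electron-poor carbon, so that, on its mistaken view of the azide, N2 should pair with C1. The forecaster argued that the group on C1 would stand in the way of the isopropyl group if C1 met N9. The forecaster expected that the substituted carbon at terminal nitrogen path would have the lower barrier, and that these two weak effects would fix the gap.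

Unless the sentence names something else, read every energy as electronic energy at ωB97M-V/def2-TZVP on geometries from B3LYP-D3(BJ)/def2-SVP in the gas phase and every barrier as measured from the separated molecules. On the two barriers: the blind forecast that the substituted carbon at terminal nitrogen path would have the lower barrier does not hold: the barrier in electronic energy above the separated molecules at ωB97M-V/def2-TZVP//B3LYP-D3(BJ)/def2-SVP in the gas phase on the substituted carbon at substituted nitrogen path, 17.5 kcal/mol, is lower than that on the substituted carbon at terminal nitrogen path, 19.5 kcal/mol. The blind forecast of 1.5 kcal/mol for the gap by which the substituted carbon at terminal nitrogen path would lie below the other, both barriers taken in electronic energy above the separated molecules at ωB97M-V/def2-TZVP//B3LYP-D3(BJ)/def2-SVP in the gas phase, came out 3.5 kcal/mol too large.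

Which path, then, does the calculation put in front? Between the two routes, the substituted carbon at substituted nitrogen path is favoured over the substituted carbon at terminal nitrogen path, of the paths computed, and the barrier in electronic energy above the separated molecules at ωB97M-V/def2-TZVP//B3LYP-D3(BJ)/def2-SVP in the gas phase of the substituted carbon at substituted nitrogen path lies 2.0 kcal/mol below that of the substituted carbon at terminal nitrogen path.

What do the two transition states look like? In both paths the reacting atoms form a ring of five atoms. By bond order is meant the Wiberg bond order in the IAO basis, by charge the IAO charge, at B3LYP-D3(BJ)/def2-SVP. The optimised saddle point of the first route has N9-C1 at 2.21 Å and N2-C8 at 2.13 Å at the transition state of the substituted carbon at substituted nitrogen path. At the transition state of the substituted carbon at substituted nitrogen path, N2-C8 and N9-C1 are about equally far along. The optimised saddle point of the second route has N9-C8 at 2.16 Å and N2-C1 at 2.23 Å at the transition state of the substituted carbon at terminal nitrogen path. N9-C8 and N2-C1 are about equally far along at the transition state of the substituted carbon at terminal nitrogen path.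

Where do these saddle points stand along the path? The transition state is early in both paths.

Where does the charge sit at these two structures? For the unsubstituted end of the azide, the charge on N2 at the transition state of the substituted carbon at terminal nitrogen path, -0.18 e, and that at the transition state of the substituted carbon at substituted nitrogen path, -0.17 e, are about the same. On the alkyne, the calculation places -0.01 e on C1 at the transition state of the substituted carbon at substituted nitrogen path and -0.22 e on C8. Turning to the other path, it places -0.04 e on C1 at the transition state of the substituted carbon at terminal nitrogen path and -0.20 e on C8.

What of the two products? The reaction energy in electronic energy between the separate, relaxed molecules of the two sides at ωB97M-V/def2-TZVP//B3LYP-D3(BJ)/def2-SVP in the gas phase on the substituted carbon at terminal nitrogen path, -77.9 kcal/mol, and that on the substituted carbon at substituted nitrogen path, -77.1 kcal/mol, are about the same.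

How far do the barriers hang on the level? The barrier in electronic energy above the separated molecules at B3LYP-D3(BJ)/def2-SVP in the gas phase on the substituted carbon at substituted nitrogen path, 10.8 kcal/mol, is lower than that on the substituted carbon at terminal nitrogen path, 14.0 kcal/mol.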